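The drawn structure is `CCN(CC)c1ccc([NH:10][C:9](=O)[c:6]2c(C)o[n:5][c:4]2-[c:1]2[c:2]([Cl:3])c([N+](=O)[O-])cc[c:7]2[Cl:8])cc1`. Behind both energies and geometries stands a neural network potential, OrbMol v2. Walking from the left end, two ethyl groups sit on a nitrogen attached to a benzene ring, and the opposite position of that ring carries the amide nitrogen N10. N10 is bonded to the carbonyl carbon C9, and C9-C6 leads into a five-membered ring that holds an oxygen bonded to N5. A methyl group sits on the ring carbon between C6 and that oxygen. C4 completes the ring, standing between N5 and C6. From C4 the bond C4-C1 leads to a six-membered aromatic ring, which also carries a nitro group on the carbon beside C2. This bond is the moving part, and it is the only link between the two rings. The motion is the passage of two linked aromatic rings through one plane. Around C4-C1, C7 bears a chlorine, C2 bears a chlorine, C6 bears an acyl carbon and N5 is bare.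

The drawing leaves several matters open. As the rings turn, which atom of the five-membered ring meets which atom of the six-membered ring? What angle do the ring planes make at the start, at the transition state and at the end? How near do atoms on the two rings come, and does the C4-C1 bond stretch? Does the amide arm stay still, and what energy does the passage demand?

Each sense of turning brings a different pair of ring edges together. Only this passage was computed, not the one that brings C6 past C7. The geometry comes first. At the transition state C6 faces C2 and N5 faces C7. At the start the angle between the two ring planes is about 70°, at the saddle point 5°, at the end about 80°. The dihedral angle C6-C4-C1-C7 is -178° at the saddle point. At the transition state C4-C1 measures 1.50 Å; it is 1.48 Å at the start and 1.48 Å at the end. Where C6 passes C2, the nearest approach is C9···Cl3 at 2.77 Å. On the edge where N5 faces C7, the closest contact at the saddle point is N5···Cl8 at 2.74 Å. The potential aims to copy ωB97M-V in def2-TZVPD. C9-C6 turns as well on the way.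

The energies come last. Counting starts at the first minimum, in gas-phase electronic energy. The passage demands a 20.1 kcal/mol barrier. The barrier belongs to one initial conformer. Counted from the start, the final form is 1.9 kcal/mol higher. The end form faces a return barrier of 18.2 kcal/mol.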